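`N#CC[N:1]=[N+:3]=[N-:6].CN(C)[CH:8]=[CH2:7]`

Ring to track: N1, N3, N6, C8, C7, five atoms, three from the azide and two from the alkene, in the drawn reaction `N#CC[N:1]=[N+:3]=[N-:6].CN(C)[CH:8]=[CH2:7]>>CN(C)[C@H:8]1[N:6]=[N:3][N:1](CC#N)[CH2:7]1`. The step drawn here, read from left to right, is a 1,3-dipolar cycloaddition of an azide to an alkene.

Left side, two molecules. `N#CC[N:1]=[N+:3]=[N-:6]` is the azide: a chain of three nitrogens, N1, N3, N6, with a cyanomethyl group on N1, a formal positive charge on N3 and a formal negative charge on N6. `[CH2:7]=[CH:8]N(C)C` is the alkene: C7 is a bare methylene end, and C8 carries a dimethylamino group. Right side, one molecule, `CN(C)[C@@H:8]1[CH2:7][N:1](CC#N)[N:3]=[N:6]1`: a five-membered ring with three nitrogens in a row, a triazoline. Note to self on which end goes where. N1-C7 forms, joining the nitrogen with the cyanomethyl group to the methylene end. N6-C8 forms, joining the terminal nitrogen to the carbon with the dimethylamino group. No bond is drawn as cut outright: N1-N3 drops to a single bond, and C7-C8 drops to a single bond. The formal charges on N3 and N6 are gone from the drawing. C8 now has four different groups on it, and the product is drawn with one configuration at that centre.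

The two reaction energies told here are taken between the separate, relaxed molecules of the two sides, as the product side's energy less the reactant side's; throughout this class two molecules become one; geometries, harmonic frequencies and energies are all computed at B3LYP-D3(BJ)/def2-SVP in the gas phase; free energies are for ideal gases at 298.15 K, each species at 1 atm. A correction of +17.9 kcal/mol leads from this step's reaction energy of -27.4 kcal/mol in electronic energy to -9.5 kcal/mol in free energy. By itself the entropy term is +14.9 kcal/mol: of two molecules' translation and rotation only one molecule's is left in the product; zero-point energy and thermal enthalpy make up the other +3.0 kcal/mol of the correction. Class aside, over 22,021 computed steps in which two molecules become one, none larger than 28 non-hydrogen atoms, the corrections have their median at +18.1 kcal/mol; +16.1 kcal/mol to +19.7 kcal/mol holds four in five; where no class is known, add 18.1 kcal/mol to the electronic reaction energy and keep a margin of 2.0 kcal/mol. The margin is too narrow for some kinds of joining, though, whose correction is only about 15 kcal/mol. Within the class, over 636 counted steps, the correction has its median at +17.5 kcal/mol; +16.6 kcal/mol to +18.5 kcal/mol holds four of five; this step lies inside that range. To estimate the reaction energy in free energy of a further step of this class, add 17.5 kcal/mol to its electronic reaction energy and allow 1.0 kcal/mol, that range's farthest reach from its median; such a margin covers the correction alone and says nothing of how accurate either reaction energy is. The coarser rule, worked on this step, gives -9.3 kcal/mol where the calculation has -9.5 kcal/mol: 0.2 kcal/mol apart, inside the coarser rule's margin of 2.0 kcal/mol. By the class's median, -27.4 kcal/mol plus 17.5 kcal/mol, the estimate for this step is -9.9 kcal/mol: a gap of 0.4 kcal/mol to the computed -9.5 kcal/mol, inside the class's margin of 1.0 kcal/mol; the nearer estimate is the coarser one.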